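`C[Si](C)(C)C[C:4](C)=[O+:9][BH3-:3]`

H3-C4 must form and B3-H3 must break in the reaction `C[Si](C)(C)C[C:4](C)=[O+:9][BH3-:3]>>C[Si](C)(C)C[C@@H:4](C)[O:9][BH2:3]`. As drawn, from left to right, this step is a hydride shift from boron to carbon in the Lewis adduct of a borane and a carbonyl compound. The reactant is one molecule in which O9 links two parts. On one side stands the borane part: B3 bears three hydrogen atoms, H3 among them, and is bonded to O9, which gives boron four neighbours. On the other side stands the ketone part: O9 is double-bonded to C4, and C4 carries a methyl group and a methylene group, which gives C4 three neighbours. That methylene group joins C4 to a silicon atom, which bears three methyl groups of its own. As drawn, the reactant holds two formal charges, positive on O9 and negative on B3, and the molecule as a whole is neutral. The atoms H3, B3, O9 and C4 stand in a row, which joins the hydrogen to the carbon through boron and oxygen. B3-H3 breaks, and H3-C4 forms as a new bond. C4-O9 drops to a single bond in the same step. B3-O9 is drawn as a single bond on both sides of the reaction. No bond to silicon stands among the changes. In the product, C4 bears the former H3, O9, the methyl group and the methylene group, four different substituents, and is drawn as a stereocentre of defined configuration; O9 bears C4 and B3 and no formal charge; B3 bears two hydrogen atoms and O9, three neighbours in all, and no formal charge. B3LYP-D3(BJ)/def2-SVP, gas phase, for energies, geometries and harmonic frequencies alike; in this class one molecule passes through the saddle point, and both barriers count from the reactant at its lowest located minimum. Added here is the change in zero-point energy, the energy that a molecule's vibrations keep even at absolute zero. A correction of -1.2 kcal/mol leads from 17.6 kcal/mol in electronic energy to 16.4 kcal/mol with zero-point energy. Over 177 counted reactions of the class: a median of -0.9 kcal/mol, -1.2 kcal/mol to -0.7 kcal/mol for four in five. What to try on a further reaction of the class: take off 0.9 kcal/mol, allow a margin of 0.3 kcal/mol; at least four cases in five stayed inside that. For this reaction the median correction gives 16.7 kcal/mol, the computed barrier 16.4 kcal/mol: a gap of 0.3 kcal/mol, inside the margin.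

How often such an estimate holds was counted on some computed cases of the class; for further cases it may hold less often.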